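The forecaster saw the structures, the bonds that change, the level and the medium of the calculation. It saw no number from that calculation: no energy, no length, no bond order. The step it looked at is `COc1ccc([C@H:7]([O:3][CH:2]=[CH2:9])[CH:1]=[CH2:5])cc1>>COc1ccc(/[CH:7]=[CH:1]/[CH2:5][CH2:9][CH:2]=[O:3])cc1`.

The step drawn here, read from left to right, is a Claisen-type [3,3]-sigmatropic rearrangement of an allyl vinyl or allyl aryl ether, sulfide or amine.

What can be read off the drawing? C7 carries the para-methoxyphenyl group, the ether oxygen O3 and the allyl carbon C1, and C5 is the terminal carbon of that allyl part. O3 also bears the vinyl group, whose terminal carbon is C9. The new bond C9-C5 forms and O3-C7 breaks. C2-O3 rises to a double bond and C7-C1 rises to a double bond, while C9-C2 and C1-C5 each drop to a single bond. The six atoms O3, C2, C9, C5, C1 and C7 make up the ring in which the bonds form and break, and on this path they lie roughly as in the boat form of cyclohexane.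

How high would the barrier be, and what would the saddle point look like? The forecaster reasoned that positive charge would build on C7 as the carbon-oxygen bond stretched. It reasoned that the electron-rich aryl ring would spread this charge and that the barrier would drop. The forecaster argued that breaking should run ahead of forming. The breaking bond should be well extended at the saddle point, and the forming bond should still be long. The boat should pay a penalty of eclipsing and lone-pair repulsion against the chair, so the barrier should come out above that of a chair path. The product should gain a conjugated aryl alkene and a carbonyl, and the step should be strongly downhill. The forecaster concluded that the transition state would be early.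

Now the energies. Here the level is ωB97M-V/def2-TZVP//B3LYP-D3(BJ)/def2-SVP in the gas phase, energies are told in enthalpy and a barrier is measured from the minimum at the reactant end of the path, save where something else is named. Overall the step comes with a -20.0 kcal/mol reaction energy between the minima at the two ends of the path, in enthalpy at ωB97M-V/def2-TZVP//B3LYP-D3(BJ)/def2-SVP in the gas phase. The climb comes out as a 31.5 kcal/mol barrier above the minimum at the reactant end of the path, in enthalpy at ωB97M-V/def2-TZVP//B3LYP-D3(BJ)/def2-SVP in the gas phase. The blind forecast of 27.0 kcal/mol for the barrier in enthalpy above the minimum at the reactant end of the path at ωB97M-V/def2-TZVP//B3LYP-D3(BJ)/def2-SVP in the gas phase turned out 4.5 kcal/mol too low.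

How far does the breaking bond stretch? The optimised structures have O3-C7 at 1.42 Å at the reactant end of the path, then O3-C7 at 2.04 Å at the transition state. The forecast of 2.05 Å for O3-C7 turned out 0.01 Å too long, which counts as a hit.

What of the bond being made? The computed distances are C9-C5 at 1.53 Å at the product end of the path and C9-C5 at 2.64 Å at the transition state. The forecast of 2.35 Å for C9-C5 turned out 0.29 Å too short.

How far along the path has the saddle point come? The charges are IAO charges and the bond orders are of Wiberg's kind, in the IAO basis, at B3LYP-D3(BJ)/def2-SVP. The two bonds drawn as forming and breaking stand with C9-C5 with a bond order of 0.20 at the transition state and O3-C7 with a bond order of 0.34. The same structure has C2-O3 with a bond order of 1.40 and C7-C1 with a bond order of 1.30. The ring also holds C9-C2 with a bond order of 1.56 and C1-C5 with a bond order of 1.65. C9-C5 has covered 19% of the way to its product bond order, and O3-C7 has covered 64% of the way to its product bond order. On average the two forming and breaking bonds stand at 42% of their change in bond order. The blind forecast that the transition state would be early does not hold: the saddle point is central.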